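Student: When the diene adds across the aldehyde carbonyl, which has the lower barrier, the endo path or the exo path, and what can we say about their transition states?

Tutor: Let us begin with what the drawing tells us, before any energy comes in. The two partners are the diene `[CH2:2]=[CH:9][CH:6]=[CH2:7]` and the aldehyde `CC(=O)OC[CH:3]=[O:5]`. Look at the aldehyde to start with. Its reacting carbon, C3, carries one hydrogen, the double bond to O5 and a methylene group. That methylene carries the oxygen of an ester group, so the ester stands one atom away from C3. The methylene and the ester make up the acetoxymethyl group, and its own carbonyl is no part of the reacting double bond. On the diene, nothing is attached to the reacting atoms: C2 and C7 are plain methylene ends, while C9 and C6 are the two inner carbons, each with one hydrogen.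

Now the change as drawn: `[CH2:2]=[CH:9][CH:6]=[CH2:7].CC(=O)OC[CH:3]=[O:5]>>CC(=O)OC[C@H:3]1[CH2:2][CH:9]=[CH:6][CH2:7][O:5]1`. Two bonds form, C2-C3 and C7-O5, and a ring closes. The ring of the product holds six atoms: O5, C3, C2, C9, C6 and C7. Inside it, C3-O5 drops to a single bond, C2-C9 and C6-C7 drop to single bonds, and C9-C6 rises to a double bond.

Here is the fork. Both paths make these same two bonds, and they go by the names exo and endo. The exo path ends in `CC(=O)OC[C@H:3]1[CH2:2][CH:9]=[CH:6][CH2:7][O:5]1`, the endo path in `CC(=O)OC[C@@H:3]1[CH2:2][CH:9]=[CH:6][CH2:7][O:5]1`. Compare the two drawings and you find that they are mirror images, but the configuration drawn at C3 is arbitrary: each path gives both enantiomers.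

What might one expect from the structures alone? The forecaster reasoned that the saturated methylene would keep the ester out of conjugation with the reacting carbonyl. It thought that such a group would gain little from the endo position. The forecaster expected that the exo path would have the lower barrier. It reasoned that the gap should be small because the group would stand one atom from the reacting carbon and would be flexible.

Here the level is ωB97M-V/def2-TZVP//B3LYP-D3(BJ)/def2-SVP in the gas phase, energies are told in electronic energy and a barrier is measured from the separated molecules, save where something else is named. On the ordering of the two paths, the blind forecast that the exo path would have the lower barrier does not hold: the barrier in electronic energy above the separated molecules at ωB97M-V/def2-TZVP//B3LYP-D3(BJ)/def2-SVP in the gas phase on the endo path, 23.5 kcal/mol, is lower than that on the exo path, 25.9 kcal/mol. Set side by side, the barrier in electronic energy above the separated molecules at ωB97M-V/def2-TZVP//B3LYP-D3(BJ)/def2-SVP in the gas phase of the exo path lies 2.4 kcal/mol above that of the endo path. With both barriers in hand, the endo path is favoured over the exo path, of the paths computed. The blind forecast of 1.0 kcal/mol for the gap by which the exo path would lie below the other, both barriers taken in electronic energy above the separated molecules at ωB97M-V/def2-TZVP//B3LYP-D3(BJ)/def2-SVP in the gas phase, came out 3.4 kcal/mol too large.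

What about the other end of each path, the two products? The reaction energy in electronic energy between the separate, relaxed molecules of the two sides at ωB97M-V/def2-TZVP//B3LYP-D3(BJ)/def2-SVP in the gas phase on the endo path, -27.8 kcal/mol, and that on the exo path, -27.8 kcal/mol, are about the same.

Now we walk back to the transition states, where the new bonds are being made. Both are built on a ring of six reacting atoms: C2, C3, O5, C7, C6 and C9. A word on terms comes in here: by bond order is meant the Wiberg bond order in the IAO basis, by charge the IAO charge, at B3LYP-D3(BJ)/def2-SVP. As for the place of the saddle point along each path, the transition state is central in both paths. Next we set the two structures beside each other, bond by bond and atom by atom. The two paths are about the same in the mean share of their change in bond order that the two forming bonds have made, the charge on C2, the charge on C7, the charge on C3, the charge on O5 and the synchronicity, all at the transition state.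

One pair of barriers remains, taken at the level of the geometries. The barrier in electronic energy above the separated molecules at B3LYP-D3(BJ)/def2-SVP in the gas phase on the exo path, 19.9 kcal/mol, is higher than that on the endo path, 17.4 kcal/mol.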